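`N#CC/[CH:6]=[CH:7]/[CH2:4][O:9][C:8]#[N:3]`

Six atoms make up the ring in which the bonds change: N3, C8, O9, C4, C7 and C6, in that order around it. In the reactant `N#CC/[CH:6]=[CH:7]/[CH2:4][O:9][C:8]#[N:3]` these six atoms form an open chain, and its two ends are N3 and C6. The backbone of this molecule is a carbon chain with a double bond between C6 and C7, drawn as the (E) isomer. C4 is a methylene carbon that joins C7 to O9. O9 in turn carries C8, the carbon of a cyanate group, and C8 is triple-bonded to N3. At the other end of the double bond, C7 bears one hydrogen, and C6 bears one hydrogen and a cyanomethyl group. The cyano group of that side chain stands outside the ring and has no bond among those that change.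

In this single step N3-C6 forms and O9-C4 breaks. The four remaining bonds of the ring change their order: C8-O9 rises to a double bond, C4-C7 rises to a double bond, N3-C8 drops to a double bond, and C7-C6 drops to a single bond.

The product `[CH2:4]=[CH:7][C@H:6](CC#N)[N:3]=[C:8]=[O:9]` is an isomer of the reactant and is again an open chain. Its nitrogen, N3, now belongs to an isocyanate group, in which C8 stands between N3 and O9. That group sits on C6. C6 keeps its hydrogen and its cyanomethyl group, and its fourth substituent is a vinyl group made up of C7 and C4, with C4 as the terminal methylene carbon. With four different substituents, C6 is a stereocentre in the product, and the structure is drawn with one configuration at that carbon.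

For this reaction's class there is a card, counted over 46 reactions that we computed ourselves; as drawn, each is a [3,3]-sigmatropic rearrangement of an allylic cyanate or thiocyanate to an isocyanate or isothiocyanate, and each has a path that joins its two ends; all of them vary in the (E) group on the end carbon of the allyl part of the cyanate. A barrier counts from the minimum at the reactant end of the path; all energies are electronic, at ωB97M-V/def2-TZVP//B3LYP-D3(BJ)/def2-SVP in the gas phase. The card's median barrier is 18.0 kcal/mol, and eight of ten of its barriers lie between 13.1 kcal/mol and 19.0 kcal/mol. As an estimate for a member left out, the median of the others has a mean absolute error of 1.6 kcal/mol; for 76% of the members it lies within two kcal/mol. This reaction's own estimate, made without it, is 18.0 kcal/mol. The calculation gives a barrier of 18.1 kcal/mol. Against the card's middle eight tenths this barrier lies inside the span. The estimate came out 0.1 kcal/mol too low, a miss smaller than the card's mean error of 1.6 kcal/mol. At the saddle point, for N3-C6 eight of ten of the card's reactions have 2.42 Å to 2.59 Å, the card estimates 2.49 Å, and the calculation gives 2.41 Å; for O9-C4 eight of ten of the card's reactions have 2.03 Å to 2.10 Å, the card estimates 2.06 Å, and the calculation gives 2.01 Å. Judged by how far the bond changes have come, the transition state is early.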